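Take the bonds that have to change in `CC[C:2](=O)[O:5]/[CH:6]=[N:4]/C1CCCC1>>CC[C:2](=O)[N:4](C1CCCC1)[CH:6]=[O:5]`: N4-C2 forms and O5-C2 breaks. Read the two sides with care. On the left, O5 bridges C2 and C6, and C6 is double-bonded to N4, which carries the cyclopentyl ring. On the right, N4 carries C2, C6 and that ring, and C6 is double-bonded to O5. What happens between C6 and its two neighbours? C6-O5 rises to a double bond, and C6-N4 drops to a single bond. C6 keeps both of its neighbours, so the propanoyl group is what moves, from oxygen to nitrogen.

The step drawn here, read from left to right, is a Mumm rearrangement.

Three things are open. How high is the saddle point between these two structures? Is that height a single number, or does it depend on the kind of energy you quote? And where does the step end, measured against the reactant?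

Let us fix the convention: unless something else is named, an energy here is an electronic energy at ωB97M-V/def2-TZVP on geometries from B3LYP-D3(BJ)/def2-SVP in the gas phase and a barrier is counted from the reactant at its lowest located minimum. On that footing the calculation gives a 24.4 kcal/mol barrier at ωB97M-V/def2-TZVP//B3LYP-D3(BJ)/def2-SVP in the gas phase, in electronic energy, above the reactant at its lowest located minimum.

Now walk along the kinds of energy, one at a time. What about zero-point energy? Included, it gives a 24.0 kcal/mol barrier at ωB97M-V/def2-TZVP//B3LYP-D3(BJ)/def2-SVP in the gas phase, in electronic energy with zero-point energy, above the reactant at its lowest located minimum. And enthalpy? The same saddle point stands as a 23.5 kcal/mol barrier at ωB97M-V/def2-TZVP//B3LYP-D3(BJ)/def2-SVP in the gas phase, in enthalpy, above the reactant at its lowest located minimum.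

Next comes the free energy of activation, the gap in Gibbs free energy between the transition state and the reactant, which is the quantity that enters the rate constant. The harmonic treatment yields a 25.7 kcal/mol barrier at ωB97M-V/def2-TZVP//B3LYP-D3(BJ)/def2-SVP in the gas phase, in free energy (harmonic, 1 atm), above the reactant at its lowest located minimum. Taken as a shift at the geometry level, going from electronic energy to free energy (harmonic, 1 atm) at B3LYP-D3(BJ)/def2-SVP in the gas phase raises the barrier, counted from the reactant at its lowest located minimum, by 1.3 kcal/mol.

What about the low modes? Treated after Grimme, they give a 24.8 kcal/mol barrier at ωB97M-V/def2-TZVP//B3LYP-D3(BJ)/def2-SVP in the gas phase, in free energy (low modes after Grimme, 1 atm), above the reactant at its lowest located minimum. Going from electronic energy to free energy (low modes after Grimme, 1 atm) at B3LYP-D3(BJ)/def2-SVP in the gas phase moves the barrier, counted from the reactant at its lowest located minimum, by 0.4 kcal/mol: the two values count as about the same.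

Last, the standard state. Which values belong to the other standard state? The harmonic treatment comes to a 25.7 kcal/mol barrier at ωB97M-V/def2-TZVP//B3LYP-D3(BJ)/def2-SVP in the gas phase, in free energy (harmonic, 1 M), above the reactant at its lowest located minimum, and the low-mode treatment comes to a 24.8 kcal/mol barrier at ωB97M-V/def2-TZVP//B3LYP-D3(BJ)/def2-SVP in the gas phase, in free energy (low modes after Grimme, 1 M), above the reactant at its lowest located minimum.

And where does the step lead, from `CCC(=O)O/C=N/C1CCCC1` to `CCC(=O)N(C=O)C1CCCC1`? The step has a reaction energy of -16.9 kcal/mol at ωB97M-V/def2-TZVP//B3LYP-D3(BJ)/def2-SVP in the gas phase, in electronic energy, between the minima at the two ends of the path. The step shows a reaction energy of -20.1 kcal/mol at B3LYP-D3(BJ)/def2-SVP in the gas phase, in electronic energy, between the minima at the two ends of the path.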